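Which bonds have to be made and broken in `C[C:7](/[CH:5]=[CH:3]\[CH:9]=[CH2:4])=[CH2:1]>>C[C:7]1=[CH:5][CH:3]=[CH:9][CH2:4][CH2:1]1`?

The step drawn here, read from left to right, is a 6 pi electrocyclic ring closure.

One bond is new, C4-C1, and no bond is broken outright. Five other bonds change their order, and each of these keeps its two atoms joined. Reactant and product are isomers, and neither structure carries a heteroatom or a formal charge.

What is the reactant? It is an open chain of six carbons with a methyl group on it, a methyl-bearing hexatriene. Its three double bonds are C7-C1, C3-C5 and C4-C9, linked through the single bonds C5-C7 and C9-C3. As drawn, C7 and C9 stand cis across the middle double bond, C3-C5.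

Which atoms does the new bond join? It joins C1 and C4, the two ends of the chain, and the four carbons C7, C5, C3 and C9 lie between them in the reactant.

What sits at these carbons? C1 and C4 are methylene ends, each with two hydrogens. C5, C3 and C9 each bear one hydrogen. C7 bears the methyl group and no hydrogen, and it stands next to C1 in the chain.

What happens to the other five bonds? C7-C1 drops to a single bond, C3-C5 drops to a single bond and C4-C9 drops to a single bond. C5-C7 rises to a double bond and C9-C3 rises to a double bond.

What is new in the product, `C[C:7]1=[CH:5][CH:3]=[CH:9][CH2:4][CH2:1]1`? It has a six-membered ring, closed by C4-C1, which makes it a methylcyclohexadiene. C1 and C4 are now ring methylene carbons, and the methyl group stands on C7, a ring carbon of a double bond.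

Electronic energies in the gas phase, barriers from the reactant at its lowest located minimum; both levels on geometries from B3LYP-D3(BJ)/def2-SVP.

26.9 kcal/mol at B3LYP-D3(BJ)/def2-SVP, 27.7 kcal/mol at B3LYP-D3(BJ)/def2-TZVP: this step's barrier moves by +0.8 kcal/mol between the two.

Among the 171 steps of its class computed alike the median move is +0.6 kcal/mol; between +0.1 kcal/mol and +1.0 kcal/mol lie eight of ten: this step lies inside that span.

The barrier at B3LYP-D3(BJ)/def2-SVP with the class's median added came within 0.5 kcal/mol of the barrier at B3LYP-D3(BJ)/def2-TZVP in eight of ten or more of these steps: allow for as much on a next step of the class.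

This step's own sum, 27.5 kcal/mol, misses its barrier at B3LYP-D3(BJ)/def2-TZVP by 0.2 kcal/mol: within the allowance; with nothing added the two barriers lie 0.8 kcal/mol apart; this step is one of the 171 steps counted.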